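Two bonds have to change in `CC(C)O[C@H](C)[CH:5]=[O+:7][BH3-:9]>>CC(C)O[C@H](C)[CH2:5][O:7][BH2:9]`: H9-C5 forms and B9-H9 breaks, as the hydrogen H9 passes from the boron B9 to the carbon C5. The starting molecule is the adduct of borane and an aldehyde, joined through the bond between the carbonyl oxygen O7 and B9. As drawn, O7 carries a positive formal charge and B9 a negative one. C5 is the formyl carbon, double-bonded to O7 and bearing one hydrogen of its own, and B9 bears two hydrogens besides H9. Next to C5 stands a saturated stereogenic carbon that bears a hydrogen, a methyl group and an isopropoxy group. In the same step C5-O7 drops to a single bond. What is new in the product is a methylene carbon at C5 and the absence of formal charges: O7 is a neutral oxygen between C5 and B9, and B9 is a neutral boron with two hydrogens.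

A card (a summary in numbers, counted over reactions of one class) of this reaction's class rests on 37 reactions that we have computed ourselves; each is, as drawn, a hydride shift from boron to carbon in the Lewis adduct of a borane and a carbonyl compound; they all start from the adduct of an aldehyde whose formyl group stands on a saturated carbon, and borane or dimethylborane, and have their barrier counted from that adduct, not from the free reactants. Energies are electronic energies at ωB97M-V/def2-TZVP//B3LYP-D3(BJ)/def2-SVP in the gas phase; a barrier counts from the minimum at the reactant end of the path. From 11.0 kcal/mol to 14.1 kcal/mol run the middle eight tenths of the card's barriers; the median of all is 13.3 kcal/mol. With each member left out in turn, the median of the others misses its barrier by 0.9 kcal/mol on the mean and comes within two kcal/mol for 86% of them. The other members' median gives this reaction 13.3 kcal/mol. Calculated, this reaction's barrier is 13.2 kcal/mol. This reaction's barrier falls inside the span of eight of ten of the card's barriers. The estimate is 0.1 kcal/mol too high; this miss is smaller than the card's mean error, 0.9 kcal/mol. At the saddle point, in eight of ten of the card's reactions H9-C5 measures between 1.94 Å and 2.12 Å; the card's estimate is 2.08 Å, the calculated length 2.08 Å; in eight of ten of the card's reactions B9-H9 measures between 1.24 Å and 1.26 Å; the card's estimate is 1.24 Å, the calculated length 1.24 Å.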